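Notes to self on this step, starting with what sits where. Left partner: `[CH2:4]=[N+:2]=[N-:7]`. C4 is a methylene carbon with two hydrogens and nothing else on it, double-bonded to N2, which carries the plus charge; N2 is double-bonded to N7, which carries the minus charge. Right partner: `[CH:1]#[C:6]Cc1cccnc1`. C1 is the alkyne end and carries one hydrogen. C6 carries a methylene group, and that methylene links to a pyridine ring, so the ring stands one atom away from the reacting carbon.

As drawn: `[CH2:4]=[N+:2]=[N-:7].c1cncc(C[C:6]#[CH:1])c1>>c1cncc(C[C:6]2=[CH:1][N:7]=[N:2][CH2:4]2)c1`. C4-C6 forms and N7-C1 forms, so two bonds form and the product holds a five-membered ring of C6, C1, N7, N2 and C4. C4-N2 drops to a single bond. C6-C1 is drawn triple on the left and double on the right. In the product C1 still has its hydrogen, and the methylene with the pyridine ring still hangs on C6.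

As drawn, from left to right, this step is a 1,3-dipolar cycloaddition of a diazo compound to an alkyne.

The saddle point and the minima on both sides were optimised at B3LYP-D3(BJ)/def2-SVP, and every other level in these notes is a single point on those geometries. At the saddle point the reacting atoms form a ring of five atoms. Open questions: how high does the saddle point stand over the two partners? How much energy does the step release? How far do those two numbers differ from level to level?

Convention for these notes: unless something else is named, barriers are counted from the separated molecules and given in electronic energy, in the gas phase, at B3LYP-D3(BJ)/def2-SVP. The reference for everything below is a 12.4 kcal/mol barrier at B3LYP-D3(BJ)/def2-SVP in the gas phase, in electronic energy, above the separated molecules. The step itself has a reaction energy of -55.7 kcal/mol at B3LYP-D3(BJ)/def2-SVP in the gas phase, in electronic energy, between the separate, relaxed molecules of the two sides.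

Order from here: B3LYP-D3(BJ)/def2-TZVP comes next, then M06-2X/6-31G(d), then ωB97X-D/6-311+G(d,p) and ωB97X-D/def2-TZVP as a pair.

Taking the saddle point again, the calculation has a 14.8 kcal/mol barrier at B3LYP-D3(BJ)/def2-TZVP//B3LYP-D3(BJ)/def2-SVP in the gas phase, in electronic energy, above the separated molecules. For the step there is a reaction energy of -50.8 kcal/mol at B3LYP-D3(BJ)/def2-TZVP//B3LYP-D3(BJ)/def2-SVP in the gas phase, in electronic energy, between the separate, relaxed molecules of the two sides. Set against B3LYP-D3(BJ)/def2-SVP, B3LYP-D3(BJ)/def2-TZVP//B3LYP-D3(BJ)/def2-SVP raises the barrier, counted from the separated molecules, by 2.4 kcal/mol; both barriers are in electronic energy in the gas phase.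

Second on the list is a 13.6 kcal/mol barrier at M06-2X/6-31G(d)//B3LYP-D3(BJ)/def2-SVP in the gas phase, in electronic energy, above the separated molecules. The two sides are separated by a reaction energy of -61.5 kcal/mol at M06-2X/6-31G(d)//B3LYP-D3(BJ)/def2-SVP in the gas phase, in electronic energy, between the separate, relaxed molecules of the two sides. Set against B3LYP-D3(BJ)/def2-SVP, M06-2X/6-31G(d)//B3LYP-D3(BJ)/def2-SVP raises the barrier, counted from the separated molecules, by 1.2 kcal/mol; both barriers are in electronic energy in the gas phase.

Now the pair. Its first member gives a 16.1 kcal/mol barrier at ωB97X-D/6-311+G(d,p)//B3LYP-D3(BJ)/def2-SVP in the gas phase, in electronic energy, above the separated molecules, and the step comes with a reaction energy of -58.5 kcal/mol at ωB97X-D/6-311+G(d,p)//B3LYP-D3(BJ)/def2-SVP in the gas phase, in electronic energy, between the separate, relaxed molecules of the two sides. Set against B3LYP-D3(BJ)/def2-SVP, ωB97X-D/6-311+G(d,p)//B3LYP-D3(BJ)/def2-SVP raises the barrier, counted from the separated molecules, by 3.7 kcal/mol; both barriers are in electronic energy in the gas phase.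

Its second member gives a 17.8 kcal/mol barrier at ωB97X-D/def2-TZVP//B3LYP-D3(BJ)/def2-SVP in the gas phase, in electronic energy, above the separated molecules, and the step comes with a reaction energy of -56.8 kcal/mol at ωB97X-D/def2-TZVP//B3LYP-D3(BJ)/def2-SVP in the gas phase, in electronic energy, between the separate, relaxed molecules of the two sides. Set against B3LYP-D3(BJ)/def2-SVP, ωB97X-D/def2-TZVP//B3LYP-D3(BJ)/def2-SVP raises the barrier, counted from the separated molecules, by 5.4 kcal/mol; both barriers are in electronic energy in the gas phase.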